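Two new bonds have to be made in `Fc1c(F)c(F)c([N:3]=[N+:1]=[N-:6])c(F)c1F.COC(=O)C[C:8]#[CH:5]>>COC(=O)C[c:8]1[n:6][n:1][n:3](-c2c(F)c(F)c(F)c(F)c2F)[cH:5]1`: N3-C5 and N6-C8. No bond is drawn as broken outright. C5-C8 is the triple bond of the alkyne and N1-N6 belongs to the azide chain, and both become bonds of the new ring. The step drawn here, read from left to right, is a 1,3-dipolar cycloaddition of an azide to an alkyne. In the azide, N3 carries the pentafluorophenyl ring, N1 is the central atom with the formal positive charge, and N6 is the terminal atom with the formal negative charge. In the alkyne, C5 is the terminal carbon and bears the hydrogen, while C8 carries the methylene group that links it to the methyl ester. The drawing joins the two ends of the azide chain to the two alkyne carbons: N3 bonds to C5 and N6 bonds to C8, so the aryl-bearing nitrogen comes to stand next to the carbon with the hydrogen, and the ester side chain stands on the carbon next to N6. The pentafluorophenyl ring and the ester group take part in no drawn bond change; each stays attached as it is, the ring to N3 and the side chain to C8. The product holds a five-membered ring of three nitrogen atoms and two carbon atoms. From the structures alone, the energy of this step stays open, and so does the position of its transition state.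

The level is B3LYP-D3(BJ)/def2-SVP in the gas phase, the energies are given in electronic energy and a barrier is counted from the complex of the two partners, unless something else is named. By bond order is meant the Wiberg bond order in the IAO basis, by charge the IAO charge. The two distances to follow along the path are N3-C5 and N6-C8. Once 25% of the stretch of the path in which the bonds change lies behind, the electronic energy at B3LYP-D3(BJ)/def2-SVP in the gas phase has come to 17.0 kcal/mol above the complex of the two partners; N3-C5 measures 2.28 Å (bond order 0.20), N6-C8 measures 2.21 Å (0.24). How high is the barrier? The climb comes out as a barrier of 17.6 kcal/mol in electronic energy above the complex of the two partners at B3LYP-D3(BJ)/def2-SVP in the gas phase. Beside it stands a barrier of 22.2 kcal/mol in electronic energy above the complex of the two partners at ωB97M-V/def2-TZVP//B3LYP-D3(BJ)/def2-SVP in the gas phase. Where on the path does the transition state lie? The transition state lies at 32% of the stretch of the path in which the bonds change. How far have the two forming bonds come there? Early or late is judged here by the bond orders: on average the two forming bonds have come 23% of their way at the transition state (early under 40%, late over 60%), which makes it early; the place on the way, in per cent of the stretch, is a second measure. The path has a single stage. What do N3-C5 and N6-C8 look like near the close of the stretch in which the bonds change? Once 99% of the stretch of the path in which the bonds change lies behind, the electronic energy at B3LYP-D3(BJ)/def2-SVP in the gas phase has come to 41.9 kcal/mol below the complex of the two partners; N3-C5 measures 1.48 Å (bond order 1.14), N6-C8 measures 1.38 Å (1.25). At 99% of that stretch the path is not yet at its end: the energy there lies 24.7 kcal/mol above the minimum at the product end of the path. The calculation gives a -66.6 kcal/mol reaction energy in electronic energy between the minima at the two ends of the path at B3LYP-D3(BJ)/def2-SVP in the gas phase.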